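The drawn structures are these: `C1(N(C=C[C@](O)(C1(F)F)[C:1]#[CH:4])[C@H]1C[C@@H]([C@H](O1)CO)O)=O.C1(CCCCC1)[N:2]=[N+:5]=[N-:6]>>O[C@@H]1[C@H](O[C@@H](N2C=C[C@@]([c:1]3[n:2]([n:5][n:6][cH:4]3)C3CCCCC3)(C(C2=O)(F)F)O)C1)CO`. On the left, the substrate carries a carbon-carbon triple bond between C1 and C4, with a hydrogen on C4. C1 is attached to a ring carbon that also bears a hydroxyl group. That ring has six members and holds a nitrogen, a carbonyl group, a carbon-carbon double bond and a carbon with two fluorines. Its nitrogen bears a five-membered oxygen ring with hydroxyl and hydroxymethyl groups. The cyclohexyl azide has a chain of three nitrogens, N2, N5 and N6, with N2 bonded to the cyclohexyl ring. On the right, C4-N6 and C1-N2 are new bonds, and the new ring holds C1, C4, N6, N5 and N2. This is a cycloaddition of an azide to a terminal alkyne that gives the 1,5-triazole.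

The forecaster had the drawings, the changing bonds, the method and what was asked, but no number. The forecaster reasoned that the azide would have to bend strongly and that the alkyne would have to leave linearity before much bonding was repaid. The forecaster thought the carbinol carbon next to C1 would be mildly electron-withdrawing, and that this should help a little. The forecaster judged that the secondary cyclohexyl group on N2 would offset that small gain, because it would have to approach a carbon attached to a quaternary centre. The forecaster also expected a further cost, because the attraction between the two partners would be partly lost at the saddle point. The forecaster concluded with one estimate for the barrier. The forecaster expected the shorter of the two forming bonds to be C4-N6 between the two terminal atoms. It reasoned that C1-N2 would be the longer, because the groups on both partners would hold those atoms apart.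

The source of the structures and energies is OrbMol v2 (a neural network potential). The potential approximates ωB97M-V with def2-TZVPD. Geometries and energies both carry a correction from a small network taught on like steps at the potential's target DFT level. The zero is the complex of both partners, in gas-phase electronic energy. For the step as drawn the computation gives an activation barrier of 29.2 kcal/mol. The blind forecast of 24.0 kcal/mol for the barrier lay 5.2 kcal/mol too low. The step also carries a -65.3 kcal/mol reaction energy from start to end of the path. A single conformer and arrangement of the partners was followed, and a lower one may exist.

Next come the bonds themselves. GFN2-xTB yielded charges and Wiberg bond orders. In two of the multiple bonds of the reactants, the saddle point shows a bond order of 2.49 for C4-C1 in the transition structure and a bond order of 2.03 for N5-N6. The computed structure has C4-N6 measuring 1.99 Å at the transition state. The forecast of 2.04 Å for C4-N6 ended up 0.05 Å too long. The same bond carries a bond order of 0.38 for C4-N6, and the product side shows C4-N6 of length 1.35 Å at the path's product end. The other new bond carries a bond order of 0.28 for C1-N2 at the saddle, and the product side shows a C1-N2 separation of 1.36 Å at the product end. Back at the saddle point, the computed geometry shows C1-N2 measuring 2.21 Å at the saddle point. The forecast of 2.27 Å for C1-N2 ended up 0.06 Å too long. A hydrogen bond that is not drawn joins a hydroxyl hydrogen of the substrate to N2 at the start and at the saddle point.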